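Here is the step as drawn; read it for what sits on each reacting atom: `C[C:7]1=[N+:6]([O-:4])CCC1.C1COC([C:1]#[CH:2])O1>>C[C@:7]12CCC[N:6]1[O:4][C:1](C1OCCO1)=[CH:2]2`. Partner A is `C[C:7]1=[N+:6]([O-:4])CCC1`, which bears O4, N6 and C7, and partner B is `[CH:2]#[C:1]C1OCCO1`, which bears C1 and C2. As drawn, from left to right, this step is a 1,3-dipolar cycloaddition of a nitrone to an alkyne. Start with partner A. Its five-membered ring holds C7 and N6, joined by a double bond. C7 also carries a methyl group, N6 has a formal plus charge, and O4 on N6 has a formal minus charge. Now partner B. C1 carries a five-membered ring with two oxygens in it, while C2 carries only a hydrogen.

Which bonds have to change? C7-C2 forms and O4-C1 forms, so a new five-membered ring closes. C7-N6 drops to a single bond, and C2-C1 drops to a double bond.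

What could you forecast from the drawing alone? The forecaster reasoned that C2 would be small and accessible. It judged that O4-C1 would lag because of the group on C1, and that a bond from oxygen to carbon would form later. It expected C7-C2 to be further along than O4-C1 at the transition state. It also expected a short C7-C2 distance and a longer O4-C1 distance. For the climb, the forecaster thought that the unactivated alkyne and the methyl group on C7 would both add to the cost.

So what does the saddle point look like? The optimised structure has lengths of 2.19 Å for C7-C2 and 2.08 Å for O4-C1 at the transition state, and it has a single imaginary frequency of 418i cm-1. The blind forecast of 2.22 Å for C7-C2 at the transition state was 0.03 Å too long, which counts as a hit. The forecast of 2.40 Å for O4-C1 was 0.32 Å too long. Compare the end of the path, which has a C7-C2 distance of 1.51 Å at the product end of the path and an O4-C1 distance of 1.35 Å.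

Now for the bond orders, where the charges are IAO charges and the bond orders are of Wiberg's kind, in the IAO basis, at B3LYP-D3(BJ)/def2-SVP. How far has each forming bond come? The bond order of C7-C2 at the transition state, 0.33, and that of O4-C1, 0.32, are about the same. C7-C2 stands at 34% of its change in bond order at the transition state, and O4-C1 stands at 30% of its change in bond order. The blind forecast that C7-C2 would be further along than O4-C1 at the transition state stays open: the calculation does not settle it. What about the two bonds that were drawn multiple? The saddle point has C7-N6 with a bond order of 1.33 at the transition state and C2-C1 with a bond order of 2.48. So where on the path are you? The two forming bonds have made 32% of their change in bond order on average, and this is an early transition state. The path has a single stage.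

Which partner gives electrons? Partner A has given up 0.09 e of charge at the transition state, and partner B has taken up 0.09 e of charge at the transition state. The orbitals point the same way: the gap from the HOMO of partner B to the LUMO of partner A at B3LYP-D3(BJ)/def2-SVP, 7.1 eV, is larger than the gap from the HOMO of partner A to the LUMO of partner B at B3LYP-D3(BJ)/def2-SVP, 6.1 eV.

How high is the climb? The setting, unless another is named: electronic energy, ωB97M-V/def2-TZVP//B3LYP-D3(BJ)/def2-SVP, the gas phase, with a barrier measured from the complex of the two partners. The calculation gives a barrier of 20.1 kcal/mol at ωB97M-V/def2-TZVP//B3LYP-D3(BJ)/def2-SVP in the gas phase, in electronic energy, above the complex of the two partners. The blind forecast of 19.0 kcal/mol for the barrier in electronic energy above the complex of the two partners at ωB97M-V/def2-TZVP//B3LYP-D3(BJ)/def2-SVP in the gas phase was 1.1 kcal/mol too low, which counts as a hit. And where does the step end? The path closes with a -42.3 kcal/mol reaction energy at ωB97M-V/def2-TZVP//B3LYP-D3(BJ)/def2-SVP in the gas phase, in electronic energy, between the minima at the two ends of the path.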